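The hydrogen member is drawn as `[CH:5]1=[CH:6][CH2:2][S:9][CH:1]=[CH:4]1>>[CH:5](/[CH:6]=[CH2:2])=[CH:4]/[CH:1]=[S:9]`, and the 4-methoxyphenyl member as `COc1ccc([C:5]2=[CH:6][CH2:2][S:9][CH:1]=[CH:4]2)cc1>>COc1ccc(/[C:5]([CH:6]=[CH2:2])=[CH:4]/[CH:1]=[S:9])cc1`. Read from left to right, both reactions drawn here are of one class: each is a six-electron ring opening of a 2H-thiopyran, in which the bond from sulfur to the saturated ring carbon breaks, to an open-chain thiocarbonyl compound with a cis middle double bond.

The two reactants differ in one place: the hydrogen on C5 of the hydrogen member is replaced by a 4-methoxyphenyl group in the 4-methoxyphenyl member. Each reactant is a six-membered ring of five carbons and one sulfur, running C5, C6, C2, S9, C1, C4 and back to C5. C2 is the saturated methylene carbon, and the ring holds two carbon-carbon double bonds, C5-C6 and C1-C4. In both reactions S9-C2 breaks. No new bond forms. In the same step S9-C1 rises to a double bond, C2-C6 rises to a double bond and C5-C4 rises to a double bond, while C6-C5 drops to a single bond and C4-C1 drops to a single bond. The changed group stands on C5, which keeps the same three neighbours on both sides of the reaction. C5 is bonded to C4 and C6, lies two bonds from C2 and three from S9, and stands opposite S9 in the ring. The methoxy group sits para on the aryl ring. Each product is an open chain of C2, C6, C5, C4, C1 and S9 in that order, with a methylene end at C2 and a thiocarbonyl end at S9.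

At 1.0 kcal/mol or less a gap counts as too close to call; all barriers here are electronic energies in the gas phase; a barrier means, for both members, the height above the reactant at its lowest located minimum; both levels use one set of geometries, optimised at B3LYP-D3(BJ)/def2-SVP. At M06-2X/def2-TZVP the calculation gives 30.9 kcal/mol for the hydrogen member and 28.9 kcal/mol for the 4-methoxyphenyl member; the 4-methoxyphenyl member's is the lower by 2.0 kcal/mol. At ωB97M-V/def2-TZVP one finds a barrier of 31.9 kcal/mol for the hydrogen member and of 30.1 kcal/mol for the 4-methoxyphenyl member, a gap of 1.8 kcal/mol with the 4-methoxyphenyl member as the lower. From M06-2X/def2-TZVP to ωB97M-V/def2-TZVP the hydrogen member's barrier moves by +1.0 kcal/mol and the 4-methoxyphenyl member's by +1.2 kcal/mol: the gap (the 4-methoxyphenyl member's barrier less the hydrogen member's) goes from -2.0 kcal/mol to -1.8 kcal/mol and so moves by 0.2 kcal/mol. Among 263 counted pairs that 242 reactions of the class form, by size, the median move is 1.2 kcal/mol for a barrier and 0.2 kcal/mol for a gap, and eight gaps of ten move by 0.4 kcal/mol or less; where the gap is called at M06-2X/def2-TZVP, in 154 pairs, the order holds at ωB97M-V/def2-TZVP in 148, turns in none and is too close to call in 6; this pair is among those counted. Where a further pair of the class comes in, the gap at M06-2X/def2-TZVP stands for the gap at ωB97M-V/def2-TZVP, give or take 0.4 kcal/mol in eight cases of ten; a single barrier is another matter: its median move, 1.2 kcal/mol, is at least twice the gap's, 0.2 kcal/mol; the 0.4 kcal/mol comes from the spread of the gaps' moves and says nothing of the error of either level. This pair's gap moves by 0.2 kcal/mol, within the allowance of 0.4 kcal/mol; and the order stands: the lower barrier is the 4-methoxyphenyl member's at M06-2X/def2-TZVP and at ωB97M-V/def2-TZVP.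

How often such an estimate holds was counted on some computed cases of the class; for further cases it may hold less often.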